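Four bonds have to change in `COC(=O)Cc1cc[c:8](-[c:4]2[n:6][o:1][c:9](=O)[o:3]2)cn1>>COC(=O)Cc1cc[c:8]([N:6]=[C:4]=[O:3])cn1.O=[C:9]=[O:1]`: C8-N6 forms, and C8-C4, N6-O1 and C9-O3 break. As drawn, from left to right, this step is a loss of carbon dioxide from a dioxazolone to an isocyanate (the Lossen type). The reactant carries a five-membered ring of two carbons, two oxygens and one nitrogen. The six-membered ring holds that ring through C8-C4 and also bears the methyl ester on a methylene arm, which stays as drawn on both sides. C8 starts out bonded to C4 and ends bonded to N6, so the ring moves across from carbon to nitrogen. C9 leaves with O1 and its carbonyl oxygen as carbon dioxide, while N6, C4 and O3 stay on C8 as the new group. C4-O3 rises to a double bond, and O1-C9 rises to a double bond too.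

What does it cost to cross the saddle point between these two ends? When someone quotes that barrier, which number do they mean: bare electronic energy, a free energy, or something between? How far does the figure move with the level of theory, and how far with the surrounding medium?

Barriers are counted from the reactant at its lowest located minimum; unless something else is named they are given in electronic energy, in the gas phase, at ωB97M-V/def2-TZVP//B3LYP-D3(BJ)/def2-SVP. That bare electronic number is where I start: the step faces a 44.6 kcal/mol barrier in electronic energy above the reactant at its lowest located minimum at ωB97M-V/def2-TZVP//B3LYP-D3(BJ)/def2-SVP in the gas phase.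

Now the kinds of energy, one at a time. Zero-point energy is the vibrational energy that a molecule keeps even at absolute zero. With that term included, the step shows a 41.4 kcal/mol barrier in electronic energy with zero-point energy above the reactant at its lowest located minimum at ωB97M-V/def2-TZVP//B3LYP-D3(BJ)/def2-SVP in the gas phase. Enthalpy is the next kind, and here the step has a 42.2 kcal/mol barrier in enthalpy above the reactant at its lowest located minimum at ωB97M-V/def2-TZVP//B3LYP-D3(BJ)/def2-SVP in the gas phase. Free energy comes next, with a 40.0 kcal/mol barrier in free energy (harmonic, 1 atm) above the reactant at its lowest located minimum at ωB97M-V/def2-TZVP//B3LYP-D3(BJ)/def2-SVP in the gas phase. Treating the low modes after Grimme gives a 40.5 kcal/mol barrier in free energy (low modes after Grimme, 1 atm) above the reactant at its lowest located minimum at ωB97M-V/def2-TZVP//B3LYP-D3(BJ)/def2-SVP in the gas phase. The other standard state brings a 40.0 kcal/mol barrier in free energy (harmonic, 1 M) above the reactant at its lowest located minimum at ωB97M-V/def2-TZVP//B3LYP-D3(BJ)/def2-SVP in the gas phase and, for the low modes, a 40.5 kcal/mol barrier in free energy (low modes after Grimme, 1 M) above the reactant at its lowest located minimum at ωB97M-V/def2-TZVP//B3LYP-D3(BJ)/def2-SVP in the gas phase.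

The level of theory is the next setting, on the same geometries. With the saddle point and the minima on both sides kept as optimised at B3LYP-D3(BJ)/def2-SVP, the barrier in electronic energy above the reactant at its lowest located minimum in the gas phase comes to 42.0 kcal/mol at B3LYP-D3(BJ)/def2-SVP, 46.7 kcal/mol at M06-2X/6-311+G(d,p), 52.4 kcal/mol at M06-2X/6-31G(d), 46.9 kcal/mol at PBE0-D3(BJ)/def2-TZVP and 44.6 kcal/mol at ωB97M-V/def2-TZVP. Level by level, going from B3LYP-D3(BJ)/def2-SVP to M06-2X/6-311+G(d,p)//B3LYP-D3(BJ)/def2-SVP, in electronic energy in the gas phase, raises the barrier, counted from the reactant at its lowest located minimum, by 4.7 kcal/mol. Next, going from B3LYP-D3(BJ)/def2-SVP to M06-2X/6-31G(d)//B3LYP-D3(BJ)/def2-SVP, in electronic energy in the gas phase, raises the barrier, counted from the reactant at its lowest located minimum, by 10.4 kcal/mol. And going from B3LYP-D3(BJ)/def2-SVP to PBE0-D3(BJ)/def2-TZVP//B3LYP-D3(BJ)/def2-SVP, in electronic energy in the gas phase, raises the barrier, counted from the reactant at its lowest located minimum, by 4.9 kcal/mol.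

Last comes the surrounding medium. Going from the gas phase to a conductor-like polarizable continuum model of acetonitrile at B3LYP-D3(BJ)/def2-SVP, in electronic energy, moves the barrier, counted from the reactant at its lowest located minimum, by 0.1 kcal/mol, which counts as about the same, and going from the gas phase to the SMD (solvation model based on density) continuum model of acetonitrile at B3LYP-D3(BJ)/def2-SVP, in electronic energy, moves the barrier, counted from the reactant at its lowest located minimum, by 0.2 kcal/mol, which counts as about the same. Going from the gas phase to a conductor-like polarizable continuum model of toluene at B3LYP-D3(BJ)/def2-SVP, in electronic energy, moves the barrier, counted from the reactant at its lowest located minimum, by 0.0 kcal/mol, which counts as about the same, and going from the gas phase to the SMD (solvation model based on density) continuum model of toluene at B3LYP-D3(BJ)/def2-SVP, in electronic energy, moves the barrier, counted from the reactant at its lowest located minimum, by 0.0 kcal/mol, which counts as about the same.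

The path shows a -46.5 kcal/mol reaction energy in electronic energy between the minima at the two ends of the path at B3LYP-D3(BJ)/def2-SVP in the gas phase. The step ends with a -41.3 kcal/mol reaction energy in electronic energy between the minima at the two ends of the path at ωB97M-V/def2-TZVP//B3LYP-D3(BJ)/def2-SVP in the gas phase.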